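I read the drawing first: `CO[C:7](=[CH2:2])[O:3][CH2:1][C:4]#[C:5]C(C)C>>CO[C:7]([CH2:2][C:5](C(C)C)=[C:4]=[CH2:1])=[O:3]`. C7 carries a methoxy group, O3 and a double bond to the methylene C2. O3 is joined to the methylene C1, and C1 to the alkyne carbon C4. The other alkyne carbon, C5, bears an isopropyl group. I commit to the changes. C2-C5 forms and O3-C1 breaks. C7-O3 rises to a double bond, C2-C7 drops to a single bond, C4-C5 drops to a double bond, and C1-C4 rises to a double bond. At the transition state the reacting atoms form a ring of six atoms. As drawn, from left to right, this step is a propargyl Claisen-type [3,3]-sigmatropic rearrangement to an allene.

How high is the climb? The forecaster reasoned that the methoxy group on C7 should ease the shift. It thought the oxygen would raise the energy of the C2-C7 double bond. It also reasoned that a polarized transition state would gain from that oxygen. Bending the alkyne should cost energy. Bonding at C5 should be harder than at an alkene end. The isopropyl group on C5 should add some hindrance. The forecaster pictured a well-organized ring in the transition state.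

And the whole step? The forecaster argued that forming the ester carbonyl should release much energy. It expected the change from alkyne to allene to cost little at most. It concluded that the step would run clearly downhill.

Now I fix my terms. Unless something else is named, an energy here is an electronic energy at ωB97M-V/def2-TZVP on geometries from B3LYP-D3(BJ)/def2-SVP in the gas phase and a barrier is counted from the reactant at its lowest located minimum. The climb comes out as a barrier of 25.5 kcal/mol in electronic energy above the reactant at its lowest located minimum at ωB97M-V/def2-TZVP//B3LYP-D3(BJ)/def2-SVP in the gas phase. The blind forecast of 24.0 kcal/mol for the barrier in electronic energy above the reactant at its lowest located minimum at ωB97M-V/def2-TZVP//B3LYP-D3(BJ)/def2-SVP in the gas phase proved 1.5 kcal/mol too low, which counts as a hit.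

From where do I count? The minimum at the reactant end of the path is a starting point of its own. From that minimum I get a barrier of 21.8 kcal/mol in electronic energy above the minimum at the reactant end of the path at ωB97M-V/def2-TZVP//B3LYP-D3(BJ)/def2-SVP in the gas phase.

Next I keep the geometries and vary the method. One set of structures, the saddle point and the minima on both sides as optimised at B3LYP-D3(BJ)/def2-SVP, gives a barrier in electronic energy above the reactant at its lowest located minimum in the gas phase of 21.0 kcal/mol at B3LYP-D3(BJ)/def2-SVP, 27.0 kcal/mol at M06-2X/def2-TZVP, 25.9 kcal/mol at ωB97X-D/def2-TZVP and 25.5 kcal/mol at ωB97M-V/def2-TZVP. I take the shifts one at a time. With B3LYP-D3(BJ)/def2-SVP as the reference, M06-2X/def2-TZVP//B3LYP-D3(BJ)/def2-SVP gives a barrier, counted from the reactant at its lowest located minimum, that is 6.0 kcal/mol higher, in electronic energy in the gas phase. With B3LYP-D3(BJ)/def2-SVP as the reference, ωB97X-D/def2-TZVP//B3LYP-D3(BJ)/def2-SVP gives a barrier, counted from the reactant at its lowest located minimum, that is 4.9 kcal/mol higher, in electronic energy in the gas phase.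

Where does the step lead? The path ends with a reaction energy of -39.9 kcal/mol in electronic energy between the minima at the two ends of the path at ωB97M-V/def2-TZVP//B3LYP-D3(BJ)/def2-SVP in the gas phase. The same path also carries a reaction energy of -41.6 kcal/mol in electronic energy between the minima at the two ends of the path at B3LYP-D3(BJ)/def2-SVP in the gas phase. The step also comes with a reaction energy of -37.8 kcal/mol in electronic energy between the reactant and the product, each at its lowest located minimum at ωB97M-V/def2-TZVP//B3LYP-D3(BJ)/def2-SVP in the gas phase. On the energy of the whole step, the blind forecast of -21.0 kcal/mol for the reaction energy in electronic energy between the reactant and the product, each at its lowest located minimum at ωB97M-V/def2-TZVP//B3LYP-D3(BJ)/def2-SVP in the gas phase proved 16.8 kcal/mol too high.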